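A: Start with the bonds. In `[H]/[N:5]=[C:3](\C)C(C)(N)[CH:6](O)[OH:9]` two bonds to hydrogen break, C6-H6 and O9-H9. Two others form, C3-H6 and N5-H9. The product is `CC(N)([CH:3](C)[NH2:5])[C:6](O)=[O:9]`.

B: So H6 goes from carbon to carbon and H9 from oxygen to nitrogen. What happens to the heavy atoms?

A: As drawn, C6-O9 rises to a double bond, which turns the carbon bearing two hydroxyl groups into a carboxylic acid. C3-N5 drops to a single bond, and the imine ends as an amine.

B: And the atoms involved?

A: C3, N5, H9, O9, C6 and H6. At the transition state the reacting atoms form a ring of six.

B: Then the open questions. Do the two hydrogens travel at once or in turn? Where on the path does the transition state lie? How high is it?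

A: Some conventions, then we walk. For the bonds, bond orders are Wiberg bond orders in the IAO basis and charges are IAO charges. For the energies, unless something else is named, an energy here is an electronic energy at B3LYP-D3(BJ)/def2-SVP in the gas phase, and a barrier is counted from the minimum at the reactant end of the path.

B: Take a point in the opening part of the stretch. I want to see where H9 stands between O9 and N5, and whether H6 still sits on C6.

A: In the calculation, 25% into the stretch of the path in which the bonds change, the electronic energy at B3LYP-D3(BJ)/def2-SVP in the gas phase stands at 32.0 kcal/mol above the minimum at the reactant end of the path; C3-H6 is 2.15 Å long (bond order 0.02), N5-H9 is 1.21 Å long (0.54), C6-H6 is 1.15 Å long (0.86), O9-H9 is 1.39 Å long (0.34).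

B: That shows one place only. What about the sequence over the whole path?

A: For the two bonds of H9, along the path O9-H9 and N5-H9 change together. Set against the hydrogen on carbon, along the path O9-H9 changes before C6-H6.

B: And the new bond at C3, relative to the one at nitrogen?

A: Here along the path C3-H6 lags behind N5-H9.

B: Is there a resting place between the two transfers?

A: The computed profile answers that: the path has a single stage.

B: Now the top. Where is it?

A: By position, the transition state comes at 55% of the stretch of the path in which the bonds change.

B: How high does the molecule have to go?

A: The path's own summit corresponds to a barrier in electronic energy above the minimum at the reactant end of the path at B3LYP-D3(BJ)/def2-SVP in the gas phase that comes to 43.8 kcal/mol. A single-point energy on the same geometries yields a barrier in electronic energy above the minimum at the reactant end of the path at ωB97M-V/def2-TZVP//B3LYP-D3(BJ)/def2-SVP in the gas phase that comes to 48.1 kcal/mol.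

B: Last, the product end. Look at H6 between C6 and C3, and at the distance that H9 keeps from O9.

A: Close to the end of the stretch, 97% into the stretch of the path in which the bonds change, the electronic energy at B3LYP-D3(BJ)/def2-SVP in the gas phase stands at 6.5 kcal/mol above the minimum at the reactant end of the path; C3-H6 is 1.16 Å long (bond order 0.86), N5-H9 is 1.01 Å long (0.86), C6-H6 is 2.00 Å long (0.03), O9-H9 is 1.81 Å long (0.06).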